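Look at `CC[CH:7]=[C:4]=O.CCO[CH:2]=[CH2:6]>>CCO[C@@H:2]1[C@H:7](CC)[C:4](=O)[CH2:6]1` and ask what sits on the labelled carbons. In the ketene `CC[CH:7]=[C:4]=O`, C7 bears an ethyl group and one hydrogen, and C4 is the carbon that bears the oxygen. In the ethyl vinyl ether `[CH2:6]=[CH:2]OCC`, C2 bears the ethoxy group and one hydrogen, and C6 is a methylene end.

As drawn, from left to right, this step is a [2+2] cycloaddition of a ketene with an alkene to a cyclobutanone.

What stands on the right side? You find one molecule, `CCO[C@H:2]1[CH2:6][C:4](=O)[C@H:7]1CC`, a four-membered ring that carries a ketone group. Which bonds are new there? C7-C2 forms, joining the carbon with the ethyl group to the carbon with the ethoxy group. C4-C6 forms, joining the carbonyl carbon to the methylene end. And what is gone? C7-C4 drops to a single bond, and C6-C2 drops to a single bond. Where do the two substituents end up? You read them on neighbouring ring atoms, the ethoxy group on C2 and the ethyl group on C7. Each of these two carbons is a stereocentre in the product, and the drawing gives a definite configuration at both.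

The two reaction energies told here are taken between the separate, relaxed molecules of the two sides, as the product side's energy less the reactant side's; in this class two molecules become one; the level is B3LYP-D3(BJ)/def2-SVP in the gas phase, for geometries and harmonic frequencies too. This step's reaction energy is -25.4 kcal/mol in electronic energy and -22.0 kcal/mol with zero-point energy: a correction of +3.4 kcal/mol. The correction is a change in zero-point energy, the energy that every vibration keeps even at absolute zero: two molecules end as one, so free motion has turned into further vibrations, and the product side holds more zero-point energy. For the 22,029 computed steps of whatever class in which two molecules become one, the largest with 28 non-hydrogen atoms, the median of the corrections is +4.5 kcal/mol and four in five fall between +3.4 kcal/mol and +5.6 kcal/mol; so a step of no known class is estimated by its electronic reaction energy plus 4.5 kcal/mol, with 1.1 kcal/mol as the margin. That count is mostly of cycloadditions, though, and a whole class of any kind can lie outside its margin. Within the class, over 85 counted steps, the correction has its median at +4.1 kcal/mol; +3.5 kcal/mol to +5.0 kcal/mol holds four of five; the step told here stands under that range. Knowing the class sharpens the estimate: add 4.1 kcal/mol to the electronic reaction energy of a further step to reach the one with zero-point energy, margin 0.9 kcal/mol (how far that range reaches from its median); the margins told here describe the correction's spread, not the reaction energy's accuracy. On this step the coarser rule gives -20.9 kcal/mol against -22.0 kcal/mol computed: 1.1 kcal/mol apart, inside the coarser rule's margin of 1.1 kcal/mol. The class's rule yields -25.4 kcal/mol plus 4.1 kcal/mol, that is -21.3 kcal/mol, and leaves 0.7 kcal/mol to the computed -22.0 kcal/mol: inside the class's margin of 0.9 kcal/mol; of the two the class's rule lands nearer; a step beyond the end of the class's range that lies nearer the median can still lie inside the class's margin, which is that range's longer side.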